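The bonds to make and break can be read from `CS[C:3]([O:5][CH2:4][C:2](C(C)C)=[CH2:6])=[S:7]>>CS[C:3](=[O:5])[S:7][CH2:6][C:2](C(C)C)=[CH2:4]`: S7-C6 forms and O5-C4 breaks. As drawn, from left to right, this step is a concerted [3,3] rearrangement of an O-allylic thiono compound to the S-allylic thiolo compound.

Around these two bonds the rest of the skeleton shifts as well. C3 starts with a double bond to S7 and a single bond to O5, and ends the other way round: C3-O5 rises to a double bond and S7-C3 drops to a single bond. The alkene moves too: C2-C6 drops to a single bond and C4-C2 rises to a double bond. C2 keeps its isopropyl group throughout, and the methylthio group stays on C3. At the saddle point the reacting atoms form a ring of six atoms, and its shape is a boat.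

How high does that saddle point stand above the reactant, and is that height one number or several? Any figure needs its zero and its kind of energy named. Barriers are counted from the reactant at its lowest located minimum; unless something else is named they are given in electronic energy, in the gas phase, at ωB97M-V/def2-TZVP//B3LYP-D3(BJ)/def2-SVP. For this step the calculation finds a 30.6 kcal/mol barrier in electronic energy above the reactant at its lowest located minimum at ωB97M-V/def2-TZVP//B3LYP-D3(BJ)/def2-SVP in the gas phase.

What does zero-point energy do to that figure? Going from electronic energy to electronic energy with zero-point energy at B3LYP-D3(BJ)/def2-SVP in the gas phase lowers the barrier, counted from the reactant at its lowest located minimum, by 1.7 kcal/mol. The same saddle point now carries a 28.9 kcal/mol barrier in electronic energy with zero-point energy above the reactant at its lowest located minimum at ωB97M-V/def2-TZVP//B3LYP-D3(BJ)/def2-SVP in the gas phase.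

The enthalpy of activation is the enthalpy of the transition state minus the enthalpy of the reactant, and it holds the vibrational energy of both on top of their electronic energies. How far does that kind of energy take the figure? Going from electronic energy to enthalpy at B3LYP-D3(BJ)/def2-SVP in the gas phase lowers the barrier, counted from the reactant at its lowest located minimum, by 1.8 kcal/mol. Quoted in this kind, the step has a 28.8 kcal/mol barrier in enthalpy above the reactant at its lowest located minimum at ωB97M-V/def2-TZVP//B3LYP-D3(BJ)/def2-SVP in the gas phase.

And free energy, in the plain harmonic treatment? Going from electronic energy to free energy (harmonic, 1 atm) at B3LYP-D3(BJ)/def2-SVP in the gas phase moves the barrier, counted from the reactant at its lowest located minimum, by 0.8 kcal/mol, which counts as about the same. Quoted this way, the calculation arrives at a 29.8 kcal/mol barrier in free energy (harmonic, 1 atm) above the reactant at its lowest located minimum at ωB97M-V/def2-TZVP//B3LYP-D3(BJ)/def2-SVP in the gas phase.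

Does the handling of the low modes matter? Going from electronic energy to free energy (low modes after Grimme, 1 atm) at B3LYP-D3(BJ)/def2-SVP in the gas phase lowers the barrier, counted from the reactant at its lowest located minimum, by 1.3 kcal/mol. Under that treatment, the saddle point carries a 29.3 kcal/mol barrier in free energy (low modes after Grimme, 1 atm) above the reactant at its lowest located minimum at ωB97M-V/def2-TZVP//B3LYP-D3(BJ)/def2-SVP in the gas phase.

What remains is the standard state, and the question can be put to both treatments. The harmonic free energy at the other standard state comes to a 29.8 kcal/mol barrier in free energy (harmonic, 1 M) above the reactant at its lowest located minimum at ωB97M-V/def2-TZVP//B3LYP-D3(BJ)/def2-SVP in the gas phase. The treatment after Grimme comes to a 29.3 kcal/mol barrier in free energy (low modes after Grimme, 1 M) above the reactant at its lowest located minimum at ωB97M-V/def2-TZVP//B3LYP-D3(BJ)/def2-SVP in the gas phase.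

Where does the step lead? The path shows a -10.6 kcal/mol reaction energy in electronic energy between the minima at the two ends of the path at B3LYP-D3(BJ)/def2-SVP in the gas phase. The path also shows a -12.5 kcal/mol reaction energy in electronic energy between the minima at the two ends of the path at ωB97M-V/def2-TZVP//B3LYP-D3(BJ)/def2-SVP in the gas phase.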